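`N[NH:7][C:8](=[O:6])[C:5](O)=[CH2:4]>>N[NH:7][CH2:4][C:5](O)=[C:8]=[O:6]` shows the bonds that change. The reactant is a hydrazide whose carbonyl carbon carries an enol unit ending in a methylene group; the product is a hydroxy ketene with a hydrazinomethyl group. N7-C4 forms and N7-C8 breaks. The hydrazine nitrogen passes from the carbonyl carbon to the methylene end.

Atom by atom, the IAO charge, at B3LYP-D3(BJ)/def2-SVP, in e at the reactant end of the path, then at the transition state, then at the product end: C4 -0.35, -0.12, -0.12; C5 0.16, 0.03, -0.01; C8 0.39, 0.31, 0.39; N7 -0.22, -0.15, -0.31; O6 -0.49, -0.51, -0.28. C5 is the enol carbon that bears the hydroxy group and stands between the methylene carbon and the carbonyl carbon, and on the way to the transition state C5 has become more negative by 0.13 e: the largest such shift among the labelled atoms. C4 is the terminal methylene carbon of the enol unit, the atom to which the hydrazine nitrogen becomes attached, and among the labelled atoms C4 has become more positive by 0.23 e on the way to the transition state, more than any other.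

The Wiberg bond orders (IAO basis, at B3LYP-D3(BJ)/def2-SVP) of the bonds that change, again at the reactant end of the path, the transition state and the product end: N7-C4 0.02, 0.54, 1.01; N7-C8 1.22, 0.83, 0.02; C5-C4 1.77, 1.24, 0.98; C8-C5 0.98, 1.33, 1.64; C8-O6 1.63, 1.61, 2.05. N7 is the hydrazine nitrogen that carries one hydrogen and the amino group, and both bonds that form or break end at it. In the computed structure of the transition state N7, C4, C5 and C8 make up a four-membered ring, with the carbonyl bond C8-O6 outside it, and among the bonds that form or break the one furthest along at the transition state is N7-C4, which forms, at 52% of its change in bond order; the one least far along is N7-C8, which breaks, at 32%. Over the bonds that form or break (N7-C4 and N7-C8), and not over those that only change their order, the synchronicity at the transition state comes to 0.77; at 1 all of them would have gone through the same share of their change in bond order. Added up over the changing bonds that end at one atom, the Wiberg orders at the reactant end of the path, at the transition state and at the product end come to: C5 (C5-C4 and C8-C5): 2.75, 2.57, 2.62, at the transition state neither lowest nor highest by as much as 0.10; C4 (N7-C4 and C5-C4): 1.79, 1.78, 1.99, at the transition state neither lowest nor highest by as much as 0.10. For this passage of N7 across the enol unit the calculation gives a 71.9 kcal/mol barrier in electronic energy above the minimum at the reactant end of the path at ωB97M-V/def2-TZVP//B3LYP-D3(BJ)/def2-SVP in the gas phase.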